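`C[C:8](C)(c1ccc(Cl)cc1)[C:2](=[O:4])[N-:3][Br:9]`

Three bonds are at stake here, C8-N3, C8-C2 and N3-Br9, and you can read all of them off the drawn reaction: `C[C:8](C)(c1ccc(Cl)cc1)[C:2](=[O:4])[N-:3][Br:9]>>C[C:8](C)(c1ccc(Cl)cc1)[N:3]=[C:2]=[O:4].[Br-:9]`. C8-N3 forms, while C8-C2 and N3-Br9 break. The step drawn here, read from left to right, is a Hofmann rearrangement of an N-haloamide anion to an isocyanate and a halide ion.

What sits on the reacting atoms? C8 is a quaternary carbon: besides C2 it carries two methyl groups and a chlorophenyl ring. C2 is the carbonyl carbon, bound to O4. N3 bears the formal negative charge and Br9. In the product, Br9 stands alone as bromide, and C2-N3 rises to a double bond.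

So what do you need to ask? Does C8 go over to N3 as Br9 leaves, or does one event come ahead of the other? And where between the two ends does the transition state lie?

One convention for what comes next: by bond order is meant the Wiberg bond order in the IAO basis, by charge the IAO charge, at B3LYP-D3(BJ)/ma-def2-SVP (with p functions on hydrogen).

Go to the saddle point. How long are the three bonds there? The optimised structure has lengths of 2.27 Å for C8-N3 and 1.85 Å for C8-C2 and 2.48 Å for N3-Br9 at the transition state. Now set two of those beside the starting structure, which has a C8-C2 distance of 1.57 Å at the reactant end of the path and an N3-Br9 distance of 1.96 Å. The new bond ends up with a C8-N3 distance of 1.46 Å at the product end of the path.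

How far has each bond come? C8-N3 stands at 18% of its change in bond order at the transition state, while C8-C2 stands at 45% of its change in bond order. For the bond to bromine, N3-Br9 stands at 59% of its change in bond order. As for the sequence, along the path N3-Br9 changes before C8-N3, and along the path C8-C2 changes before C8-N3. On average the three forming and breaking bonds stand at 41% of their change in bond order at the transition state, and this is a central transition state.

Where does the negative charge go? Look at the bromine: the calculation has -0.11 e on Br9 at the reactant end of the path, then -0.64 e on Br9 at the transition state. Now look at the nitrogen, with -0.57 e on N3 at the reactant end of the path, then -0.39 e on N3 at the transition state.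

Is there an intermediate to look for? In the calculation, the path has a single stage.

So how high is the climb? What follows is electronic energy at ωB97M-V/def2-TZVP on geometries from B3LYP-D3(BJ)/ma-def2-SVP (with p functions on hydrogen) in a conductor-like polarizable continuum model of water, with each barrier counted from the minimum at the reactant end of the path, wherever nothing else is named; the geometries were optimised in that medium too. For this step the calculation gives a barrier of 19.5 kcal/mol in electronic energy above the minimum at the reactant end of the path at ωB97M-V/def2-TZVP//B3LYP-D3(BJ)/ma-def2-SVP (with p functions on hydrogen) in a conductor-like polarizable continuum model of water.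

And where does the step end? You arrive at a reaction energy that comes to -42.5 kcal/mol in electronic energy between the minima at the two ends of the path at ωB97M-V/def2-TZVP//B3LYP-D3(BJ)/ma-def2-SVP (with p functions on hydrogen) in a conductor-like polarizable continuum model of water.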